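Let us start with what stands on the board. In `[CH:4]#[N+:1][O-:6]` the three atoms in a row are C4, N1 and O6. C4 carries one hydrogen and nothing else, N1 holds the positive formal charge and O6 the negative one. In `CC(C)(C)C(=O)[CH:7]=[CH2:9]` the double bond runs between C7 and C9. C9 is a bare methylene end. C7 carries one hydrogen and a ketone carbonyl, and on the far side of that carbonyl sits a tertiary-butyl group. C4 and O6 are the two ends that can bond, and C7 and C9 are the two ends that can receive them, so two pairings exist.

We draw the fork. On one path C4-C9 forms and O6-C7 forms, as in `[CH:4]#[N+:1][O-:6].CC(C)(C)C(=O)[CH:7]=[CH2:9]>>CC(C)(C)C(=O)[C@H:7]1[O:6][N:1]=[CH:4][CH2:9]1`. The product there is `CC(C)(C)C(=O)[C@@H:7]1[CH2:9][CH:4]=[N:1][O:6]1`, with the substituted carbon at oxygen. On the rival path C4-C7 forms and O6-C9 forms, as in `[CH:4]#[N+:1][O-:6].CC(C)(C)C(=O)[CH:7]=[CH2:9]>>CC(C)(C)C(=O)[C@@H:7]1[CH:4]=[N:1][O:6][CH2:9]1`. The product here is `CC(C)(C)C(=O)[C@@H:7]1[CH:4]=[N:1][O:6][CH2:9]1`, with the substituted carbon at carbon. Each product holds a ring of five atoms, and on both paths the double bond between C7 and C9 drops to a single bond and the triple bond between C4 and N1 drops to a double bond.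

What would one expect from these structures alone? The forecaster reasoned that the orbital pairings at the two ends would come out close and decide little. It reasoned that a bond from C7 to C4 would be the shorter and more demanding one, and that the group on C7 would bear a bond to O6 with less trouble. The forecaster expected that the substituted carbon at oxygen path would have the lower barrier, and it guessed a figure for the gap.

What follows is electronic energy at ωB97M-V/def2-TZVP on geometries from B3LYP-D3(BJ)/def2-SVP in the gas phase wherever nothing else is named, with each barrier counted from the separated molecules. The blind forecast that the substituted carbon at oxygen path would have the lower barrier holds: the barrier in electronic energy above the separated molecules at ωB97M-V/def2-TZVP//B3LYP-D3(BJ)/def2-SVP in the gas phase on the substituted carbon at oxygen path, 10.1 kcal/mol, is lower than that on the substituted carbon at carbon path, 12.8 kcal/mol. On the size of the gap, the blind forecast of 1.5 kcal/mol for the gap by which the substituted carbon at oxygen path would lie below the other, both barriers taken in electronic energy above the separated molecules at ωB97M-V/def2-TZVP//B3LYP-D3(BJ)/def2-SVP in the gas phase, came out 1.2 kcal/mol too small, which counts as a hit. The substituted carbon at oxygen path is favoured over the substituted carbon at carbon path, of the paths computed, and the barrier in electronic energy above the separated molecules at ωB97M-V/def2-TZVP//B3LYP-D3(BJ)/def2-SVP in the gas phase of the substituted carbon at oxygen path lies 2.7 kcal/mol below that of the substituted carbon at carbon path.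

Now we go to the saddle points. Both have the ketone carbonyl s-cis to the C7-C9 double bond, with the reacting atoms in a ring of five. On one side of the board we write 2.15 Å for C4-C9 and 2.49 Å for O6-C7 at the transition state of the substituted carbon at oxygen path. On the other side we write 2.25 Å for C4-C7 and 2.23 Å for O6-C9 at the transition state of the substituted carbon at carbon path. Before we talk about progress along the bonds, we fix our terms: by bond order is meant the Wiberg bond order in the IAO basis, by charge the IAO charge, at B3LYP-D3(BJ)/def2-SVP. For that second pair of distances, C4-C7 and O6-C9 are about equally far along at the transition state of the substituted carbon at carbon path. As for where the saddle points sit on their paths, the transition state is early in both paths.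

Next we turn to the charges. At the two ends of the three-atom partner, the two paths are about the same in the charge on C4 and the charge on O6, all at the transition state. For the alkene carbons, the board carries C9 with a charge of -0.25 e at the transition state of the substituted carbon at oxygen path and C7 with a charge of -0.17 e. Across from them stand C7 with a charge of -0.21 e at the transition state of the substituted carbon at carbon path and C9 with a charge of -0.21 e.

We still have the two rings at the end of the paths to write down. For these products, the reaction energy in electronic energy between the separate, relaxed molecules of the two sides at ωB97M-V/def2-TZVP//B3LYP-D3(BJ)/def2-SVP in the gas phase on the substituted carbon at oxygen path, -48.6 kcal/mol, is lower than that on the substituted carbon at carbon path, -46.0 kcal/mol. Finally, the barrier in electronic energy above the separated molecules at B3LYP-D3(BJ)/def2-SVP in the gas phase on the substituted carbon at carbon path, 8.8 kcal/mol, is higher than that on the substituted carbon at oxygen path, 5.1 kcal/mol.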